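`C1[C@@H]2O[C@H:6]([C:7]#[N:2])[C@H]12`

A cyano group sits on C6 of a bicyclic ether, next to the ring oxygen, and the step as drawn is `C1[C@@H]2O[C@H:6]([C:7]#[N:2])[C@H]12>>C1[C@@H]2O[C@H:6]([N+:2]#[C-:7])[C@H]12`. A carbon-nitrogen bond forms and a carbon-carbon bond breaks: this pattern the step shares with the other members of its class, steps that start from one molecule, all from two public data sets, all recomputed alike. The sorting looks at the changing bonds and at which of them share an atom, at nothing beyond in the molecule; the members hold up to 10 non-hydrogen atoms. The reactant is a nitrile built on a fused bicycle of five ring atoms: a four-membered ring of one oxygen and three carbons shares a carbon-carbon edge with a three-membered ring of carbons. C6 lies in the four-membered ring, between the oxygen and a ring-fusion carbon, and it bears one hydrogen and the cyano group. Each of the two ring-fusion carbons carries one hydrogen, and both are joined to a methylene carbon. C7 is the cyano carbon, held to C6 by a single bond and to N2 by a triple bond, and N2 is the end atom of the group. Neither atom of the group carries a formal charge in the reactant. Across the step the cyano group changes the atom by which it is held to C6: C7-C6 breaks and N2-C6 forms in the same step. The product is the isonitrile: the new N2-C6 bond puts nitrogen on C6, N2 now bears a formal positive charge, and C7, now the end atom, bears a formal negative charge. Both barriers are electronic energies in the gas phase, counted from the minimum at the reactant end of the path, on geometries from B3LYP-D3(BJ)/def2-SVP. The barrier of this step: 60.0 kcal/mol at B3LYP-D3(BJ)/def2-SVP; 54.9 kcal/mol at ωB97M-V/def2-TZVP; the move, -5.1 kcal/mol. For that change the class's median is -1.9 kcal/mol over 297 steps computed alike; eight of ten lie between -5.2 kcal/mol and +5.7 kcal/mol; this step lies inside that span. Here the allowance outweighs the class's median move, -1.9 kcal/mol; for a next step of this class computed alike, add the class's median to its barrier at B3LYP-D3(BJ)/def2-SVP and allow 7.6 kcal/mol either way for the barrier at ωB97M-V/def2-TZVP: of the steps counted, eight of ten or more bear that out. If nothing is added, this step's barrier at B3LYP-D3(BJ)/def2-SVP is 5.1 kcal/mol off the one at ωB97M-V/def2-TZVP; the sum with the median, 58.1 kcal/mol, is 3.2 kcal/mol off, within the allowance. This step is itself among the 297 steps counted.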